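`CC(C)O/[C:8](=[CH:2]/[O:7][C:9](C)=O)[C:6](C)=[O:1]>>CC(C)O/[C:8]([CH:2]=[O:7])=[C:6](\C)[O:1][C:9](C)=O`

`C[C:9](=O)[O:7]/[CH:2]=[C:8](/CC#N)[C:6](C)=[O:1]>>C[C:9](=O)[O:1]/[C:6](C)=[C:8](/CC#N)[CH:2]=[O:7]`

Each of the two reactions drawn here, read from left to right, is a 1,5-shift of an acyl group between the two oxygens of an enol ester of a 1,3-dicarbonyl compound.

The same five-atom chain, O7, C2, C8, C6 and O1, runs through the isopropoxy member and the cyanomethyl member. In each reactant, an acetyl group with C9 as its carbonyl carbon is attached to O7. O7 is attached to C2, which bears one hydrogen and is joined by a double bond to C8. A single bond joins C8 to C6, the carbonyl carbon of a methyl ketone whose oxygen is O1. In both reactions, O1-C9 forms and O7-C9 breaks. C6-C8 and C2-O7 each rise to a double bond, while O1-C6 and C8-C2 each drop to a single bond. The one group that is changed sits on C8, the middle atom of the chain. C8 neither gains nor loses a bond to a neighbouring atom, and it stands next to C2 and C6, two bonds from O1 and O7. The isopropoxy member has an isopropoxy group on C8, attached through its oxygen; the cyanomethyl member has a methylene carbon there, bearing a cyano group. Each product is an enol ester with its acetyl group on O1, a methyl group on C6 and an aldehyde carbonyl formed by C2 and O7.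

One set of geometries, from B3LYP-D3(BJ)/def2-SVP, serves both levels; two barriers that lie 1.0 kcal/mol or less apart count as too close to call; a barrier means, for both members, the height above the reactant at its lowest located minimum; electronic energy and the gas phase apply to every barrier here.

The isopropoxy member comes to a barrier of 20.0 kcal/mol at M06-2X/def2-TZVP, the cyanomethyl member to one of 22.6 kcal/mol, a gap of 2.6 kcal/mol with the isopropoxy member as the lower.

For the isopropoxy member the barrier at ωB97M-V/def2-TZVP is 18.1 kcal/mol, for the cyanomethyl member it is 20.0 kcal/mol; the isopropoxy member's is the lower by 1.9 kcal/mol.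

Going from M06-2X/def2-TZVP to ωB97M-V/def2-TZVP, the barrier of the isopropoxy member moves by -1.9 kcal/mol, that of the cyanomethyl member by -2.6 kcal/mol: the gap (the cyanomethyl member's barrier less the isopropoxy member's) goes from +2.6 kcal/mol to +1.9 kcal/mol and so moves by 0.7 kcal/mol.

Over 311 counted pairs, made of 235 reactions of this class, 2.3 kcal/mol is the median size of a barrier's move and 0.2 kcal/mol that of a gap's; eight of ten gaps move by 0.4 kcal/mol or less; where the gap is called at M06-2X/def2-TZVP, in 170 pairs, the order holds at ωB97M-V/def2-TZVP in 158, turns in none and is too close to call in 12; the count takes in this pair too.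

For a further pair of this class, take the gap at M06-2X/def2-TZVP as the estimate of the gap at ωB97M-V/def2-TZVP, usually to within 0.4 kcal/mol; the barriers themselves move at least twice as far: 2.3 kcal/mol in the median against 0.2 kcal/mol; these numbers leave aside how near either level comes to the truth.

Worked on this pair: a move of 0.7 kcal/mol, beyond the allowance of 0.4 kcal/mol; the pair's order holds: the isopropoxy member has the lower barrier at M06-2X/def2-TZVP and at ωB97M-V/def2-TZVP.

How often such an estimate holds was counted on some computed cases of the class; for further cases it may hold less often.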